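Which bonds have to be made and broken in `C[Se@@:5](=[O:6])[CH2:2][CH2:1]c1ccc(OC(F)(F)F)cc1>>C[Se:5][OH:6].FC(F)(F)Oc1ccc([CH:1]=[CH2:2])cc1`, and what barrier does the calculation give for this step? The step drawn here, read from left to right, is a selenoxide syn elimination. One bond forms, H1-O6, and two bonds break, H1-C1 and C2-Se5, while C1-C2 rises to a double bond and Se5-O6 drops to a single bond. The reactant is a single neutral molecule, and no formal charge is drawn on any atom on either side of the arrow. Its selenium atom, Se5, carries a methyl group, the doubly bonded oxygen O6 and the methylene carbon C2, and it is drawn as a stereocentre. C2 is joined to C1, and C1 bears H1, another hydrogen and an aromatic ring. Read along the chain from the oxygen, the atoms run O6, Se5, C2, C1, H1. The hydrogen that O6 has to take therefore stands on the carbon beta to selenium, the same carbon that holds the ring. The ring is a benzene ring with two substituents para to each other: the side chain through C1 and a trifluoromethoxy group, whose oxygen is bonded to the ring and whose carbon carries three fluorines. As drawn, the ring, the trifluoromethoxy group and the methyl group on selenium keep all their bonds, and C2 keeps its two hydrogens. The step ends with two molecules. In one, Se5 bears the methyl group and a hydroxyl group made of O6 and the former H1. The other is an alkene, with the new double bond between C1, which holds the ring and one hydrogen, and the methylene end C2. The geometries come from B3LYP-D3(BJ)/def2-SVP; the barriers, electronic energies in the gas phase, count from the reactant at its lowest located minimum. +0.9 kcal/mol: by so much this step's barrier moves from B3LYP/def2-SVP, 17.4 kcal/mol, to B3LYP-D3(BJ)/def2-SVP, 18.3 kcal/mol. Among the 57 steps of its class computed alike the median move is +0.7 kcal/mol; between +0.1 kcal/mol and +1.3 kcal/mol lie eight of ten: this step lies inside that span. In eight of ten or more of these steps the class's median, added to the barrier at B3LYP/def2-SVP, gave the barrier at B3LYP-D3(BJ)/def2-SVP to within 0.6 kcal/mol: on a next step of the class computed alike allow for that much. This step's own sum, 18.1 kcal/mol, misses its barrier at B3LYP-D3(BJ)/def2-SVP by 0.2 kcal/mol: within the allowance; without the median added the miss is 0.9 kcal/mol; this step is one of the 57 steps counted.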